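In `CN(C)[C:8](=O)[O:3]/[CH:9]=[CH:5]\[CH:4]=[N:7]\C>>CN(C)[C:8](=O)[N:7](C)/[CH:4]=[CH:5]\[CH:9]=[O:3]`, C8 carries a dimethylamino group and a carbonyl oxygen and is bonded to O3, while N7 carries a methyl group and is doubly bonded to C4. The chain of C9, C5 and C4 links O3 to N7. As drawn, from left to right, this step is a 1,5-shift of an acyl group from oxygen to nitrogen. N7-C8 forms and O3-C8 breaks. C4-C5 and C9-O3 each rise to a double bond, while N7-C4 and C5-C9 each drop to a single bond.

From the structures, N7 would be a neutral imine nitrogen of moderate nucleophilicity, and C8 should be a reluctant acceptor since its dimethylamino group would donate into the carbonyl. The forecaster reasoned that a transfer between neutral partners with no proton shuttle would pass through a charge-separated transition state. It reasoned that the conjugated bridge could spread part of that charge, and it expected a cyclic transition state to favour the shift. The forecaster reasoned that delocalisation into the carbonyl would be stronger on nitrogen than on oxygen, and it judged an aldehyde carbonyl to be more stable than an imine double bond plus an enol carbamate. It assumed that the twisted product would give back some of this gain, and it expected a clearly but not dramatically downhill step.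

How high is the climb? Unless something else is named, an energy here is an electronic energy at ωB97M-V/def2-TZVP on geometries from B3LYP-D3(BJ)/def2-SVP in the gas phase, and a barrier is counted from the reactant at its lowest located minimum. The calculation arrives at a barrier in electronic energy above the reactant at its lowest located minimum at ωB97M-V/def2-TZVP//B3LYP-D3(BJ)/def2-SVP in the gas phase that comes to 20.7 kcal/mol. As for the height of this saddle point, the blind forecast of 27.0 kcal/mol for the barrier in electronic energy above the reactant at its lowest located minimum at ωB97M-V/def2-TZVP//B3LYP-D3(BJ)/def2-SVP in the gas phase lies 6.3 kcal/mol over the calculated value.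

The same saddle point can be quoted in other kinds of energy. Zero-point energy brings a barrier in electronic energy with zero-point energy above the reactant at its lowest located minimum at ωB97M-V/def2-TZVP//B3LYP-D3(BJ)/def2-SVP in the gas phase that comes to 20.2 kcal/mol. Enthalpy comes next, with a barrier in enthalpy above the reactant at its lowest located minimum at ωB97M-V/def2-TZVP//B3LYP-D3(BJ)/def2-SVP in the gas phase that comes to 19.3 kcal/mol. Free energy then appears as a barrier in free energy (harmonic, 1 atm) above the reactant at its lowest located minimum at ωB97M-V/def2-TZVP//B3LYP-D3(BJ)/def2-SVP in the gas phase that comes to 22.7 kcal/mol. Treating the low modes separately gives a barrier in free energy (low modes after Grimme, 1 atm) above the reactant at its lowest located minimum at ωB97M-V/def2-TZVP//B3LYP-D3(BJ)/def2-SVP in the gas phase that comes to 21.7 kcal/mol. For a dissolved species, the standard state of a free energy is the fixed concentration to which its chemical potential is referred. The harmonic treatment then shows a barrier in free energy (harmonic, 1 M) above the reactant at its lowest located minimum at ωB97M-V/def2-TZVP//B3LYP-D3(BJ)/def2-SVP in the gas phase that comes to 22.7 kcal/mol. The low-mode treatment shows a barrier in free energy (low modes after Grimme, 1 M) above the reactant at its lowest located minimum at ωB97M-V/def2-TZVP//B3LYP-D3(BJ)/def2-SVP in the gas phase that comes to 21.7 kcal/mol.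

The geometries can also stay fixed while the level changes. The barrier in electronic energy above the reactant at its lowest located minimum in the gas phase, always with the saddle point and the minima on both sides as optimised at B3LYP-D3(BJ)/def2-SVP, comes to 18.6 kcal/mol at B3LYP-D3(BJ)/def2-SVP, 21.3 kcal/mol at B3LYP-D3(BJ)/def2-TZVP, 22.2 kcal/mol at M06-2X/def2-TZVP, 20.9 kcal/mol at ωB97X-D/6-311+G(d,p) and 20.7 kcal/mol at ωB97M-V/def2-TZVP. Each level can then be set beside the one that supplied the geometries. Set against B3LYP-D3(BJ)/def2-SVP, B3LYP-D3(BJ)/def2-TZVP//B3LYP-D3(BJ)/def2-SVP raises the barrier, counted from the reactant at its lowest located minimum, by 2.6 kcal/mol, both in electronic energy in the gas phase. Set against B3LYP-D3(BJ)/def2-SVP, M06-2X/def2-TZVP//B3LYP-D3(BJ)/def2-SVP raises the barrier, counted from the reactant at its lowest located minimum, by 3.6 kcal/mol, both in electronic energy in the gas phase. Set against B3LYP-D3(BJ)/def2-SVP, ωB97X-D/6-311+G(d,p)//B3LYP-D3(BJ)/def2-SVP raises the barrier, counted from the reactant at its lowest located minimum, by 2.2 kcal/mol, both in electronic energy in the gas phase.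

The step ends with a -6.1 kcal/mol reaction energy in electronic energy between the minima at the two ends of the path at ωB97M-V/def2-TZVP//B3LYP-D3(BJ)/def2-SVP in the gas phase. Beside it stands a -7.9 kcal/mol reaction energy in electronic energy between the minima at the two ends of the path at B3LYP-D3(BJ)/def2-SVP in the gas phase. The last figure is a -1.6 kcal/mol reaction energy in electronic energy between the separate, relaxed molecules of the two sides at ωB97M-V/def2-TZVP//B3LYP-D3(BJ)/def2-SVP in the gas phase. The blind forecast of -12.0 kcal/mol for the reaction energy in electronic energy between the separate, relaxed molecules of the two sides at ωB97M-V/def2-TZVP//B3LYP-D3(BJ)/def2-SVP in the gas phase lies 10.4 kcal/mol under the calculated value.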